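Both paths start from the same two molecules, `[O-][N+]#CBr` and `C=C(Br)C=O`. In `Br[C:2]#[N+:6][O-:5]`, C2 carries a bromine atom and is triply bonded to N6, and N6 carries the formally negative oxygen O5. The chain of C2, N6 and O5 has two ends, C2 and O5, and each of them can take a new bond. In `O=C[C:1](Br)=[CH2:7]`, C1 carries bromine and the aldehyde group and is double-bonded to the methylene end C7.

Each path joins the two ends of the chain to the two ends of that double bond. Two new bonds form on each path, C1-C7 drops to a single bond, C2-N6 drops to a double bond, and a ring of five atoms closes in the product. The same five atoms take part on both paths.

The fork lies in the pairing: which end of C1-C7 meets O5, and which meets C2? On the substituted carbon at oxygen path, `Br[C:2]#[N+:6][O-:5].O=C[C:1](Br)=[CH2:7]>>O=C[C@@:1]1(Br)[O:5][N:6]=[C:2](Br)[CH2:7]1`, C2-C7 and O5-C1 form. O5 lands on the carbon that carries bromine and the aldehyde group, and the product is `O=C[C@]1(Br)CC(Br)=NO1`. On the substituted carbon at carbon path, `Br[C:2]#[N+:6][O-:5].O=C[C:1](Br)=[CH2:7]>>O=C[C@@:1]1(Br)[C:2](Br)=[N:6][O:5][CH2:7]1`, C2-C1 and O5-C7 form. The two bromine-bearing carbons become neighbours in the ring, O5 sits on the methylene carbon, and the product is `O=C[C@]1(Br)CON=C1Br`. What does each transition state look like, and how high is each barrier?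

The transition states come next. Bond orders are Wiberg bond orders in the IAO basis, at B3LYP-D3(BJ)/def2-SVP. On both paths the reacting atoms form a ring of five atoms at the transition state, and the aldehyde carbonyl group is s-cis to the reacting C1-C7 double bond. How far has each new bond come on the substituted carbon at oxygen path? C2-C7 has covered 29% of the way to its product bond order at the transition state of the substituted carbon at oxygen path, and O5-C1 has covered 13% of the way to its product bond order. Which of the pair stands further along there? At the transition state of the substituted carbon at oxygen path, C2-C7 is further along than O5-C1.

The same question now goes to the substituted carbon at carbon path, with its own pair of new bonds. C2-C1 has covered 24% of the way to its product bond order at the transition state of the substituted carbon at carbon path, and O5-C7 has covered 30% of the way to its product bond order.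

Now the energies. Energies are given in electronic energy at ωB97M-V/def2-TZVP//B3LYP-D3(BJ)/def2-SVP in the gas phase, unless something else is named, and a barrier is counted from the separated molecules. How high is each barrier? From the substituted carbon at oxygen path to the substituted carbon at carbon path the barrier in electronic energy above the separated molecules at ωB97M-V/def2-TZVP//B3LYP-D3(BJ)/def2-SVP in the gas phase goes up by 2.6 kcal/mol, from 8.2 kcal/mol to 10.8 kcal/mol. In the calculation, the substituted carbon at oxygen path is favoured over the substituted carbon at carbon path, of the paths computed.

What of the two products? Each ring holds C1, C2, C7, N6 and O5 in a different sequence. For these two rings, the reaction energy in electronic energy between the separate, relaxed molecules of the two sides at ωB97M-V/def2-TZVP//B3LYP-D3(BJ)/def2-SVP in the gas phase on the substituted carbon at carbon path, -52.4 kcal/mol, is higher than that on the substituted carbon at oxygen path, -57.2 kcal/mol.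

In what do the two transition states differ? How much of the bonding change has happened at each? The mean share of their change in bond order that the two forming bonds have made at the transition state of the substituted carbon at carbon path, 27%, is larger than that at the transition state of the substituted carbon at oxygen path, 21%. How evenly do the two new bonds share that change at each structure? The synchronicity at the transition state of the substituted carbon at carbon path, 0.89, is larger than that at the transition state of the substituted carbon at oxygen path, 0.62. Where on the way from reactants to products do these structures stand? The transition state is early in both paths.

One further pair of barriers remains. The barrier in electronic energy above the separated molecules at B3LYP-D3(BJ)/def2-SVP in the gas phase on the substituted carbon at oxygen path, 2.3 kcal/mol, is lower than that on the substituted carbon at carbon path, 6.0 kcal/mol.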